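`[cH:5]1[cH:3][n:1][n:2][cH:6][n:8]1.C[Si](C)(C)O[CH:11]=[CH2:4]>>C[Si](C)(C)O[C@H:11]1[C@H:6]2[N:2]=[N:1][C@H:3]([CH:5]=[N:8]2)[CH2:4]1`

`[cH:5]1[cH:3][n:1][n:2][cH:6][n:8]1.[CH2:4]=[CH2:11]>>[CH:5]1=[N:8][C@@H:6]2[N:2]=[N:1][C@H:3]1[CH2:4][CH2:11]2`

Read from left to right, both reactions drawn here are of one class: each is a Diels-Alder reaction of an azine with an alkene or allene.

The trimethylsiloxy member, drawn first, and the hydrogen member, drawn second, share one azine: a six-membered ring of the atoms C5, C3, N1, N2, C6 and N8, in that sequence, with one hydrogen on each of the three carbons. C3 and C6 stand opposite each other in this ring, separated by N1 and N2 on one side and by C5 and N8 on the other. In both members the alkene carbons C4 and C11 bond to these two ring atoms: C3-C4 forms and C6-C11 forms. No bond is drawn as breaking. C4-C11 drops to a single bond, as do C3-N1, N2-C6, C5-C3 and C6-N8, while N1-N2 and C5-N8 each rise to a double bond. The one group that is changed stands on C11: a trimethylsiloxy group, bonded through its oxygen, in the trimethylsiloxy member, and a hydrogen in the hydrogen member, whose alkene is ethene. C11 is an atom of the new C6-C11 bond, so the group sits directly on a reacting atom. Each product is bicyclic, with C3 and C6 as bridgeheads joined by three two-atom bridges: N1 and N2, C5 and N8, and C4 and C11.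

One set of geometries, from B3LYP-D3(BJ)/def2-SVP, serves both levels; gaps of 1.0 kcal/mol or less are left uncalled; for either member a barrier is the height above the separated molecules; electronic energy and the gas phase apply to every barrier here. For the trimethylsiloxy member the barrier at B3LYP-D3(BJ)/def2-SVP is 14.7 kcal/mol, for the hydrogen member it is 14.9 kcal/mol: the two lie 0.2 kcal/mol apart, too close to call. At ωB97M-V/def2-TZVP the calculation gives 22.2 kcal/mol for the trimethylsiloxy member and 18.3 kcal/mol for the hydrogen member; the gap is 3.9 kcal/mol, and the lower barrier is the hydrogen member's. The change from B3LYP-D3(BJ)/def2-SVP to ωB97M-V/def2-TZVP moves the trimethylsiloxy member's barrier by +7.5 kcal/mol and the hydrogen member's by +3.4 kcal/mol; taken as the hydrogen member's barrier less the trimethylsiloxy member's, the gap is +0.2 kcal/mol at B3LYP-D3(BJ)/def2-SVP and -3.9 kcal/mol at ωB97M-V/def2-TZVP, a move of 4.1 kcal/mol. Over 319 counted pairs, made of 277 reactions of this class, barriers move by 4.0 kcal/mol in the median, gaps by 0.6 kcal/mol, each taken without its sign; in eight of ten pairs the gap moves by 1.6 kcal/mol at most; taken over the 193 pairs whose gap is called at B3LYP-D3(BJ)/def2-SVP: the same order at ωB97M-V/def2-TZVP in 151, the other order in 6, too close to call in 36; this pair is one of those counted. For a further pair of this class, the gap at ωB97M-V/def2-TZVP is usually found within 1.6 kcal/mol of the gap at B3LYP-D3(BJ)/def2-SVP; the barriers themselves move at least twice as far: 4.0 kcal/mol in the median against 0.6 kcal/mol; what is counted is what the change of level does to a pair's gap, not the error of either level. Worked on this pair: a move of 4.1 kcal/mol, beyond the allowance of 1.6 kcal/mol; and an order that cannot be called at B3LYP-D3(BJ)/def2-SVP is called at ωB97M-V/def2-TZVP: the lower barrier is the hydrogen member's.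

How often such an estimate holds was counted on some computed cases of the class; for further cases it may hold less often.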